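`FC(F)[CH2:10]/[CH:3]=[CH:7]\[CH:11]=[CH:8]/[CH:1]=[CH2:5]>>FC(F)/[CH:10]=[CH:3]/[CH:7]=[CH:11]\[CH:8]=[CH:1]/[CH3:5]`

`NC(=O)[CH2:10]/[CH:3]=[CH:7]\[CH:11]=[CH:8]/[CH:1]=[CH2:5]>>NC(=O)/[CH:10]=[CH:3]/[CH:7]=[CH:11]\[CH:8]=[CH:1]/[CH3:5]`

Each of the two reactions drawn here, read from left to right, is a [1,7]-sigmatropic hydrogen shift.

The single change between the two structures is the group on C10: a difluoromethyl group in the difluoromethyl member, a carbamoyl group in the carbamoyl member. The rest of each molecule is one open chain of seven carbon atoms, running C10, C3, C7, C11, C8, C1, C5, in which C3-C7, C11-C8 and C1-C5 are drawn as double bonds. Three alternating double bonds thus lie between a saturated carbon at one end and a terminal methylene at the other. C10 is that saturated carbon, and besides its substituent it bears H10 and one further hydrogen. In both members the bond H10-C10 breaks and the bond H10-C5 forms, so H10 passes from one end of the chain to the other. The drawn double bonds change places: C3-C7, C11-C8 and C1-C5 each drop to a single bond, while C10-C3, C7-C11 and C8-C1 each rise to a double bond. The varied group sits directly on C10, an atom that loses a bond, and none of its own bonds is drawn as changing. Each product is again a chain with three double bonds, now with a methyl group at C5 and the substituent on the doubly bonded C10.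

The zero of both barriers is the reactant at its lowest located minimum; two barriers that lie 1.0 kcal/mol or less apart count as too close to call; the geometries come from B3LYP-D3(BJ)/def2-SVP for both levels; electronic energy and the gas phase apply to every barrier here.

The difluoromethyl member comes to a barrier of 24.6 kcal/mol at B3LYP/def2-SVP, the carbamoyl member to one of 20.9 kcal/mol, a gap of 3.7 kcal/mol with the carbamoyl member as the lower.

The difluoromethyl member's barrier stands at 21.8 kcal/mol and the carbamoyl member's at 18.9 kcal/mol at B3LYP-D3(BJ)/def2-SVP; between the two lies a gap of 2.9 kcal/mol, the carbamoyl member being the lower.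

With the change of level the difluoromethyl member's barrier moves by -2.8 kcal/mol and the carbamoyl member's by -2.0 kcal/mol; the gap, the carbamoyl member's barrier less the difluoromethyl member's, goes from -3.7 kcal/mol to -2.9 kcal/mol: a move of 0.8 kcal/mol.

With 164 pairs of 66 reactions of this class counted, 2.3 kcal/mol is the median size of a barrier's move and 0.3 kcal/mol that of a gap's; eight of ten gaps move by 0.5 kcal/mol or less; 94 of the pairs have a gap that is called at B3LYP/def2-SVP: at B3LYP-D3(BJ)/def2-SVP the order is kept in 88 of these, turned round in 1 and too close to call in 5; this pair is one of those counted.

Turning to a further pair of the class, the estimate of the gap at B3LYP-D3(BJ)/def2-SVP is the gap at B3LYP/def2-SVP, to within 0.5 kcal/mol in eight cases of ten; the barriers themselves move at least twice as far: 2.3 kcal/mol in the median against 0.3 kcal/mol; what is counted is what the change of level does to a pair's gap, not the error of either level.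

For this pair the gap's move is 0.8 kcal/mol: beyond the 0.5 kcal/mol that covers eight cases of ten; and the order stands: the lower barrier is the carbamoyl member's at B3LYP/def2-SVP and at B3LYP-D3(BJ)/def2-SVP.

How often such an estimate holds was counted on some computed cases of the class; for further cases it may hold less often.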